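The bonds come to me from the drawing: `C/[CH:7]=[CH:2]/[CH-:1][N+:5](c1ccoc1)=[CH2:8]>>C[C@H:7]1[CH2:8][N:5](c2ccoc2)[CH:1]=[CH:2]1`. C8-C7 forms. Nothing breaks outright. C1-C2 rises to a double bond. C2-C7 drops to a single bond. N5-C8 drops to a single bond. The drawing has a plus charge on N5 and a minus charge on C1, and the product carries neither. The methyl group stays on C7 and the furan ring stays on N5. The product holds a five-membered ring of N5, C1, C2, C7 and C8.

As drawn, from left to right, this step is a 1,5-electrocyclisation of a C-vinyl azomethine ylide.

I take the saddle point and the minima on both sides as optimised at B3LYP-D3(BJ)/def2-SVP in the gas phase. Every other level is a single point on those structures. How high is the barrier at the geometry's own level? What does each other level give? How far does each value lie from that reference?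

The setting, unless another is named: electronic energy, B3LYP-D3(BJ)/def2-SVP, the gas phase, with a barrier measured from the reactant at its lowest located minimum. I begin at the reference, where the calculation gives a 9.0 kcal/mol barrier at B3LYP-D3(BJ)/def2-SVP in the gas phase, in electronic energy, above the reactant at its lowest located minimum. I swap the basis set alone. The computed value is now an 8.5 kcal/mol barrier at B3LYP-D3(BJ)/6-31G(d)//B3LYP-D3(BJ)/def2-SVP in the gas phase, in electronic energy, above the reactant at its lowest located minimum. Another functional comes next, on the reference basis set. Here I have an 8.0 kcal/mol barrier at PBE0-D3(BJ)/def2-SVP//B3LYP-D3(BJ)/def2-SVP in the gas phase, in electronic energy, above the reactant at its lowest located minimum. A third functional takes that basis set too, and it yields an 8.0 kcal/mol barrier at ωB97X-D/def2-SVP//B3LYP-D3(BJ)/def2-SVP in the gas phase, in electronic energy, above the reactant at its lowest located minimum. I give this third functional a new basis set and write down an 8.6 kcal/mol barrier at ωB97X-D/def2-TZVP//B3LYP-D3(BJ)/def2-SVP in the gas phase, in electronic energy, above the reactant at its lowest located minimum. A fourth functional with its own basis set closes the series, at an 8.6 kcal/mol barrier at M06-2X/6-311+G(d,p)//B3LYP-D3(BJ)/def2-SVP in the gas phase, in electronic energy, above the reactant at its lowest located minimum.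

Now the far end of the path. What separates reactant and product? I note a -40.8 kcal/mol reaction energy at B3LYP-D3(BJ)/def2-SVP in the gas phase, in electronic energy, between the reactant and the product, each at its lowest located minimum and a -41.5 kcal/mol reaction energy at B3LYP-D3(BJ)/6-31G(d)//B3LYP-D3(BJ)/def2-SVP in the gas phase, in electronic energy, between the reactant and the product, each at its lowest located minimum. The second and third functionals on the reference basis set come in as a -46.7 kcal/mol reaction energy at PBE0-D3(BJ)/def2-SVP//B3LYP-D3(BJ)/def2-SVP in the gas phase, in electronic energy, between the reactant and the product, each at its lowest located minimum and a -49.5 kcal/mol reaction energy at ωB97X-D/def2-SVP//B3LYP-D3(BJ)/def2-SVP in the gas phase, in electronic energy, between the reactant and the product, each at its lowest located minimum. The series ends with a -47.1 kcal/mol reaction energy at ωB97X-D/def2-TZVP//B3LYP-D3(BJ)/def2-SVP in the gas phase, in electronic energy, between the reactant and the product, each at its lowest located minimum and a -45.8 kcal/mol reaction energy at M06-2X/6-311+G(d,p)//B3LYP-D3(BJ)/def2-SVP in the gas phase, in electronic energy, between the reactant and the product, each at its lowest located minimum.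

Back to the barrier, in the same order. What separates the swapped basis set from the reference? With B3LYP-D3(BJ)/def2-SVP as the reference, B3LYP-D3(BJ)/6-31G(d)//B3LYP-D3(BJ)/def2-SVP moves the barrier, counted from the reactant at its lowest located minimum, by no more than 0.5 kcal/mol, in electronic energy in the gas phase: the two values count as about the same. And the second functional? With B3LYP-D3(BJ)/def2-SVP as the reference, PBE0-D3(BJ)/def2-SVP//B3LYP-D3(BJ)/def2-SVP moves the barrier, counted from the reactant at its lowest located minimum, by no more than 1.0 kcal/mol, in electronic energy in the gas phase: the two values count as about the same. And the third functional on its new basis set? With B3LYP-D3(BJ)/def2-SVP as the reference, ωB97X-D/def2-TZVP//B3LYP-D3(BJ)/def2-SVP moves the barrier, counted from the reactant at its lowest located minimum, by no more than 0.4 kcal/mol, in electronic energy in the gas phase: the two values count as about the same. And the fourth functional? With B3LYP-D3(BJ)/def2-SVP as the reference, M06-2X/6-311+G(d,p)//B3LYP-D3(BJ)/def2-SVP moves the barrier, counted from the reactant at its lowest located minimum, by no more than 0.4 kcal/mol, in electronic energy in the gas phase: the two values count as about the same.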